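`[CH2:6]=[N+:4]=[N-:7].CCS(=O)(=O)[C:2]#[N:3]>>CCS(=O)(=O)[C:2]1=[N:3][N:7]=[N:4][CH2:6]1`

`COC(=O)[CH:6]=[N+:4]=[N-:7].CCS(=O)(=O)[C:2]#[N:3]>>CCS(=O)(=O)[C:2]1=[N:3][N:7]=[N:4][C@@H:6]1C(=O)OC`

As drawn, from left to right, either reaction is a 1,3-dipolar cycloaddition of a diazo compound to a cyano group.

The single change between the two structures sits on C6, the carbon end of the diazo compound: the hydrogen member has two hydrogens there, while the methoxycarbonyl member has one hydrogen and a methyl ester group. The carbonyl carbon of that ester is bonded directly to C6, so the changed group stands on an atom that gains a bond. Everything else is common to both. The diazo unit is a chain of three atoms, C6, N4 and N7, drawn with a positive charge on N4 and a negative charge on N7. The partner in each case is the same cyano compound: C2 is triple-bonded to N3, and C2 also carries the sulfur of an ethyl sulfonyl group. Two bonds form, C6-C2 and N7-N3, and no bond breaks. C6-N4 drops to a single bond, and C2-N3 goes from triple to double. The products are five-membered rings built from C2, N3, N7, N4 and C6, with the ethyl sulfonyl group on C2. C6 is the saturated ring carbon: it keeps two hydrogens in the hydrogen member's product, and it has one hydrogen and the ester in the methoxycarbonyl member's product, where it is drawn as a stereocentre.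

No structure is optimised anew for either level: the geometries are those of B3LYP-D3(BJ)/def2-SVP; both members' barriers are counted from the separated molecules; every barrier below is an electronic energy in the gas phase; a gap is called only where it is larger than 1.0 kcal/mol. The hydrogen member comes to a barrier of 5.0 kcal/mol at M06-2X/def2-TZVP, the methoxycarbonyl member to one of 13.3 kcal/mol; the gap is 8.3 kcal/mol, and the lower barrier is the hydrogen member's. The barriers at ωB97M-V/def2-TZVP are 5.1 kcal/mol for the hydrogen member and 12.0 kcal/mol for the methoxycarbonyl member; the hydrogen member's is the lower by 6.9 kcal/mol. The hydrogen member's barrier moves by +0.1 kcal/mol from M06-2X/def2-TZVP to ωB97M-V/def2-TZVP, the methoxycarbonyl member's by -1.3 kcal/mol; the gap between the two, counted as the methoxycarbonyl member's barrier less the hydrogen member's, changes from +8.3 kcal/mol to +6.9 kcal/mol, by 1.4 kcal/mol. Among 47 counted pairs that 39 reactions of the class form, barriers move by 1.3 kcal/mol in the median, gaps by 0.4 kcal/mol, each taken without its sign; in eight of ten pairs the gap moves by 1.2 kcal/mol at most; where the gap is called at M06-2X/def2-TZVP, in 37 pairs, the order holds at ωB97M-V/def2-TZVP in 35, turns in none and is too close to call in 2; the count takes in this pair too. If a further pair of this class is in question, the gap at M06-2X/def2-TZVP stands for the gap at ωB97M-V/def2-TZVP, give or take 1.2 kcal/mol in eight cases of ten; a barrier by itself moves by 1.3 kcal/mol in the median, at least twice as far as a gap (0.4 kcal/mol); the 1.2 kcal/mol comes from the spread of the gaps' moves and says nothing of the error of either level. This pair's gap moves by 1.4 kcal/mol, beyond the allowance of 1.2 kcal/mol; the hydrogen member has the lower barrier at M06-2X/def2-TZVP and at ωB97M-V/def2-TZVP alike: the order holds.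

How often such an estimate holds was counted on some computed cases of the class; for further cases it may hold less often.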